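In `[N-:9]=[N+:1]=[O:2].C[C:8](C1CCCC1)=[CH2:3]>>C[C@:8]1(C2CCCC2)[N:9]=[N:1][O:2][CH2:3]1`, C8 of the alkene carries a methyl group and a cyclopentyl ring attached through one ring carbon, while C3, the other alkene carbon, is a methylene end with two hydrogens. Every carbon substituent of the alkene stands on C8. The other reactant, nitrous oxide, is a chain of three atoms: terminal N9, central N1 and terminal O2. As drawn, N9 bears a negative formal charge, N1 bears a positive one, and N1 is double-bonded to each neighbour. The two chain ends, N9 and O2, are the atoms that meet the alkene, and no substituent sits on any of the three atoms. O2-C3 forms at the methylene end, and in the same step N9-C8 forms at the substituted carbon. C3-C8 drops to a single bond, and O2-N1 drops to a single bond. The product contains a new ring of five atoms. In it the formal charges on N9 and N1 are gone, O2 bears two single bonds, and C8 is a stereocentre with four different groups, drawn as one configuration. A card (a summary in numbers, counted over reactions of one class) of this reaction's class rests on 33 reactions that we have computed ourselves; each is, as drawn, a 1,3-dipolar cycloaddition of nitrous oxide to an alkene; these reactions all pair nitrous oxide with N-allylmaleimide, or a monosubstituted or 1,1-disubstituted alkene; for each the path counted is the one that bonds the substituted carbon of the alkene to the nitrogen end of the dipole. The setting: electronic energy, ωB97M-V/def2-TZVP//B3LYP-D3(BJ)/def2-SVP, the gas phase; a barrier is measured from the separated molecules. 28.8 kcal/mol is the card's median barrier, and 27.2 kcal/mol to 31.8 kcal/mol holds eight of ten of its barriers. With each member left out in turn, the median of the others misses its barrier by 1.6 kcal/mol on the mean and comes within two kcal/mol for 73% of them. Without this reaction in the count the card's median, its estimate, is 28.8 kcal/mol. For this reaction the calculation gives a barrier of 29.2 kcal/mol. Among the card's barriers this one lies inside the span that holds eight of ten. Estimate and calculation lie 0.4 kcal/mol apart, the estimate too low; on the mean the card errs by 1.6 kcal/mol, so this miss is the smaller. At the saddle point, for O2-C3 the card's middle eight tenths run from 1.97 Å to 2.07 Å, the card's estimate is 2.01 Å, the calculated length 2.08 Å; for N9-C8 the card's middle eight tenths run from 2.02 Å to 2.07 Å, the card's estimate is 2.05 Å, the calculated length 2.04 Å.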